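Three groups sit at the reacting carbons in the reaction as drawn, an ethyl group on one, a methoxy group and a cyano group on the two others: `CC[C:8]#[N+:3][O-:7].CO/[CH:2]=[CH:1]/C#N>>CC[C:8]1=[N:3][O:7][C@H:2](OC)[C@H:1]1C#N`. As drawn, from left to right, this step is a 1,3-dipolar cycloaddition of a nitrile oxide to an alkene. The nitrile oxide `CC[C:8]#[N+:3][O-:7]` is a chain of three reacting atoms, C8, N3 and O7. C8 is joined to N3 by a triple bond and carries the ethyl group as its only substituent, with no hydrogen on it. N3 bears a formal positive charge, and O7, the terminal atom of the chain, bears a formal negative charge. The alkene `CO/[CH:2]=[CH:1]/C#N` has its double bond between C1 and C2, and each of these carbons carries one hydrogen. C2 also bears the methoxy group, attached through the oxygen of that group. C1 also bears the cyano group, attached through the cyano carbon. The methoxy and cyano groups are drawn trans across C1-C2. The two ends of the chain meet the two alkene carbons in one orientation: C8 meets C1, the carbon with the cyano group, and O7 meets C2, the carbon with the methoxy group. Two bonds form, C8-C1 and O7-C2. C1-C2 drops to a single bond, and C8-N3 goes from a triple to a double bond. The product `CC[C:8]1=[N:3][O:7][C@H:2](OC)[C@H:1]1C#N` is neutral and contains a new five-membered ring made of C8, N3, O7, C2 and C1. C8 now bears the ethyl group, C1 and a double bond to N3. C2 now bears O7, the methoxy group and hydrogen, and C1 bears C8, the cyano group and hydrogen, which makes C1 and C2 stereocentres. Counted from the separated molecules: electronic energies, gas phase, geometries from B3LYP-D3(BJ)/def2-SVP throughout. 14.8 kcal/mol at B3LYP/def2-SVP, 7.8 kcal/mol at B3LYP-D3(BJ)/def2-SVP: this step's barrier moves by -7.0 kcal/mol between the two. Among the 1,453 steps of its class computed alike the median move is -7.7 kcal/mol; between -9.1 kcal/mol and -6.3 kcal/mol lie eight of ten: this step lies inside that span. The barrier at B3LYP/def2-SVP with the class's median added came within 1.4 kcal/mol of the barrier at B3LYP-D3(BJ)/def2-SVP in eight of ten or more of these steps: allow for as much on a next step of the class. For this step too the sum came within the allowance: 7.1 kcal/mol, 0.7 kcal/mol from its barrier at B3LYP-D3(BJ)/def2-SVP.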